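Which bonds have to be made and broken, and between which labelled atoms, in the step `N[C:6](N[O:2][CH:7]=O)=[O:5]>>N[C:6]1([O:5][CH:7]=O)N[O:2]1`? Sorted by what happens to the bonds, this step stands with steps that start from one molecule, from two public data sets, recomputed alike, in which likewise two carbon-oxygen bonds form, a carbon-oxygen bond breaks and a carbon-oxygen double bond becomes a single bond. For the class it counts which bonds change and which of them share an atom, nothing else in the molecule; no member has more than 10 non-hydrogen atoms. C6-O2 and C7-O5 form, C7-O2 breaks, and C6-O5 drops to a single bond. The reactant `N[C:6](=[O:5])N[O:2][CH:7]=O` is an open chain: a urea with a formyloxy group on one of its two nitrogens. C6 is the urea carbon; it bears O5 as its carbonyl oxygen, an amino group, and the nitrogen that carries O2. O2 stands between that nitrogen and C7, a formyl carbon bearing one hydrogen and a doubly bonded oxygen. At the saddle point C6, O2, C7 and O5 form a ring of four atoms. The product `N[C:6]1([O:5][CH:7]=O)N[O:2]1` has a new ring of three atoms, made up of C6, O2 and the nitrogen between them. C6 now bears four single bonds: to that ring nitrogen, to O2, to the amino group and to O5. O5 now links C6 to the formyl carbon C7, a formate ester on the ring carbon. Barriers from the minimum at the reactant end of the path, in electronic energy, in the gas phase, on geometries optimised at B3LYP-D3(BJ)/def2-SVP. This step's barrier reads 58.1 kcal/mol at B3LYP/def2-SVP and 57.9 kcal/mol at B3LYP-D3(BJ)/def2-SVP, a move by -0.2 kcal/mol. Of its class 72 steps are computed alike: for them that move has a median of -0.2 kcal/mol, and eight of ten lie between -0.8 kcal/mol and +0.4 kcal/mol: this step lies inside that span. The class's median move is small, -0.2 kcal/mol, so it is the allowance that counts; for a next step computed alike expect the barrier at B3LYP-D3(BJ)/def2-SVP within 0.6 kcal/mol of its barrier at B3LYP/def2-SVP plus the class's median: of the steps counted, eight of ten or more bear that out. With nothing added this step's barriers at B3LYP/def2-SVP and at B3LYP-D3(BJ)/def2-SVP lie 0.2 kcal/mol apart; adding the median gives 57.9 kcal/mol and leaves 0.0 kcal/mol: within the allowance. This step belongs to the 72 steps counted.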